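`CO[C@H:1]1[CH2:4][C:2](c2ccccc2)=[N:8]1>>CO/[CH:1]=[N:8]/[C:2](c1ccccc1)=[CH2:4]`

`FC(F)(F)O[C@H:1]1[CH2:4][C:2](c2ccccc2)=[N:8]1>>FC(F)(F)O/[CH:1]=[N:8]/[C:2](c1ccccc1)=[CH2:4]`

The pair shown is made of two reactions of a single class: from left to right as drawn, a four-electron ring opening of a 1-azetine each time.

The single change between the two structures is the group on C1: a methoxy group in the methoxy member, a trifluoromethoxy group in the trifluoromethoxy member, with three fluorines on the group's outer carbon in place of three hydrogens. On the left-hand side of each reaction stands a four-membered ring of three carbons and one nitrogen, with a phenyl group on the ring carbon that is double-bonded to the nitrogen. By the labels, the ring runs from C1 to C4, on to C2 and N8, and back to C1. C4 is a methylene carbon, and C1 bears one hydrogen and the changed group. On the right-hand side of each reaction stands an open chain, running from C1 through N8 and C2 to C4, which is now a methylene end. Both reactions change the same bonds. The C4-C1 bond breaks. N8-C1 rises to a double bond, C4-C2 rises to a double bond, and C2-N8 drops to a single bond. The oxygen of the changed group is bonded directly to C1 on both sides of both reactions. That places the group on an atom whose bonds change: the ring carbon of the broken C4-C1 bond on the left-hand side, and one end of the N8-C1 double bond on the right-hand side.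

For both members the reaction energy is taken between the reactant and the product, each at its lowest located minimum, right-hand side less left-hand side; the four numbers rest on the structures optimised in the gas phase; reaction energies are ranked with their signs, the more negative being the lower, and not ranked at 1.0 kcal/mol or less apart; the four reaction energies are electronic energies, computed at B3LYP-D3(BJ)/def2-SVP.

In the gas phase the methoxy member shows a reaction energy of -14.1 kcal/mol, the trifluoromethoxy member one of -6.8 kcal/mol, so that the methoxy member lies 7.3 kcal/mol lower.

The methoxy member has a reaction energy of -12.9 kcal/mol in a conductor-like polarizable continuum model of acetonitrile, the trifluoromethoxy member one of -4.9 kcal/mol; the methoxy member's reaction energy is the lower of the two, by 8.0 kcal/mol.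

The difference, the trifluoromethoxy member's reaction energy less the methoxy member's, is what a formal exchange would cost or give: the trifluoromethoxy member's reaction forwards together with the methoxy member's backwards.

As the medium changes, the methoxy member's reaction energy shifts by +1.2 kcal/mol, the trifluoromethoxy member's by +1.9 kcal/mol; the difference was +7.3 kcal/mol and becomes +8.0 kcal/mol: a change of 0.7 kcal/mol.

In this class, where 313 pairs of 264 reactions are counted, signs aside, the median is 0.9 kcal/mol for a reaction energy's shift and 0.4 kcal/mol for a difference's change, and 0.8 kcal/mol bounds the change in eight pairs out of ten; for the 232 pairs that can be ranked in the gas phase, the ranking in the conductor-like model of acetonitrile is the same in 218, reversed in none and too close to call in 14; this pair is part of that count.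

For one more pair from the class, carry the difference in the gas phase over unchanged; eight times out of ten the difference in the conductor-like model of acetonitrile lies within 0.8 kcal/mol of that; of the 232 ranked pairs the ranking survives in 218; for a single reaction energy the median shift is 0.9 kcal/mol, two times the difference's 0.4 kcal/mol or more; agreement between the two settings is counted; the accuracy of the continuum model is a separate matter.

This pair's own difference changes by 0.7 kcal/mol between the two settings, within the rule's 0.8 kcal/mol; the ranking is the same both times: the methoxy member lies lower in the gas phase and in the conductor-like model of acetonitrile.

How often such an estimate holds was counted on some computed cases of the class; for further cases it may hold less often.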